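How high is the barrier of the step `CCO/[C:3](=[CH:6]\COC[CH:9]=[CH2:1])[CH:2]=[CH2:7]>>CCO[C:3]1=[CH:2][CH2:7][CH2:1][C@@H:9]2COC[C@@H:6]21`, and how far does that number differ from one level of theory to another?

Two bonds have to be made, C6-C9 and C7-C1, and no bond has to be broken. The other changes lie in the bonds as drawn: C6-C3 drops to a single bond, C2-C7 drops to a single bond and C9-C1 drops to a single bond, while C3-C2 rises to a double bond. C6 carries a chain of a methylene group, an oxygen and a second methylene group that ends at C9, so C6-C9 closes a five-membered ring through that chain. C7-C1 then closes the six-membered ring of C3, C2, C7, C1, C9 and C6. The ethoxy group stays on C3 throughout.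

The step drawn here, read from left to right, is an intramolecular Diels-Alder reaction.

The saddle point and the minima on both sides were optimised at B3LYP-D3(BJ)/def2-SVP, and every other level below is a single point on those geometries. The saddle point is cis: the two rings meet at a reacting carbon-carbon bond, and the two atoms on its carbons that lie in neither ring are on the same side of that bond.

What barrier and reaction energy belong to the geometry's own level? What do they come to when only the basis set changes, when only the functional changes, and when both change?

Energies are given in electronic energy at B3LYP-D3(BJ)/def2-SVP in the gas phase and a barrier is counted from the reactant at its lowest located minimum, unless something else is named. The calculation gives a barrier that comes to 21.9 kcal/mol above the reactant at its lowest located minimum, in electronic energy at B3LYP-D3(BJ)/def2-SVP in the gas phase. Across the step as a whole, the optimised minima yield a reaction energy that comes to -41.6 kcal/mol between the reactant and the product, each at its lowest located minimum, in electronic energy at B3LYP-D3(BJ)/def2-SVP in the gas phase.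

Now the functional stays and the basis set changes. On those geometries the step has a barrier that comes to 24.0 kcal/mol above the reactant at its lowest located minimum, in electronic energy at B3LYP-D3(BJ)/def2-TZVP//B3LYP-D3(BJ)/def2-SVP in the gas phase. With B3LYP-D3(BJ)/def2-SVP as the reference, B3LYP-D3(BJ)/def2-TZVP//B3LYP-D3(BJ)/def2-SVP gives a barrier, counted from the reactant at its lowest located minimum, that is 2.1 kcal/mol higher, in electronic energy in the gas phase. Its counterpart for the whole step is a reaction energy that comes to -36.3 kcal/mol between the reactant and the product, each at its lowest located minimum, in electronic energy at B3LYP-D3(BJ)/def2-TZVP//B3LYP-D3(BJ)/def2-SVP in the gas phase.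

Next the basis set of the geometry's own level returns and the functional changes. On the same geometries the step comes out with a barrier that comes to 19.8 kcal/mol above the reactant at its lowest located minimum, in electronic energy at PBE0-D3(BJ)/def2-SVP//B3LYP-D3(BJ)/def2-SVP in the gas phase. With B3LYP-D3(BJ)/def2-SVP as the reference, PBE0-D3(BJ)/def2-SVP//B3LYP-D3(BJ)/def2-SVP gives a barrier, counted from the reactant at its lowest located minimum, that is 2.1 kcal/mol lower, in electronic energy in the gas phase. For the whole step those geometries yield a reaction energy that comes to -52.5 kcal/mol between the reactant and the product, each at its lowest located minimum, in electronic energy at PBE0-D3(BJ)/def2-SVP//B3LYP-D3(BJ)/def2-SVP in the gas phase.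

The remaining level differs in both functional and basis set. On those geometries the step arrives at a barrier that comes to 26.4 kcal/mol above the reactant at its lowest located minimum, in electronic energy at M06-2X/6-311+G(d,p)//B3LYP-D3(BJ)/def2-SVP in the gas phase. With B3LYP-D3(BJ)/def2-SVP as the reference, M06-2X/6-311+G(d,p)//B3LYP-D3(BJ)/def2-SVP gives a barrier, counted from the reactant at its lowest located minimum, that is 4.5 kcal/mol higher, in electronic energy in the gas phase. For the whole step the same geometries yield a reaction energy that comes to -42.7 kcal/mol between the reactant and the product, each at its lowest located minimum, in electronic energy at M06-2X/6-311+G(d,p)//B3LYP-D3(BJ)/def2-SVP in the gas phase.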